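`C[C:4](C)=[C:1]=O.CCC(C)=[C:6]=[O:3]`

Two methyl groups sit on C4 of dimethylketene, `C[C:4](C)=[C:1]=O`, and C4 is doubly bonded to C1, the central carbon of a cumulated chain that ends in an oxygen atom. In ethyl methyl ketene, `CCC(C)=[C:6]=[O:3]`, an ethyl group and a methyl group sit on one carbon, which is doubly bonded to C6, the central carbon of this molecule; C6 is in turn doubly bonded to O3. Hydrogen is absent from C4, C1, C6 and O3, and the alkyl groups of the second molecule stand next to C6, on the neighbouring carbon. Two bonds form as the molecules join. A new bond C4-C6 forms between the methyl-bearing end of dimethylketene and the central carbon of ethyl methyl ketene. A new bond C1-O3 forms between the central carbon of dimethylketene and the oxygen of ethyl methyl ketene. C4-C1 drops to a single bond. C6-O3 drops to a single bond. The product, `CC/C(C)=C1\OC(=O)C1(C)C`, holds a four-membered ring of three carbon atoms and one oxygen atom. In its labelled form, `CC/C(C)=[C:6]1/[C:4](C)(C)[C:1](=O)[O:3]1`, the ring runs through C6, C4, C1 and O3. C4 is now a ring carbon that carries both methyl groups. C1 keeps its oxygen as a carbonyl group and forms a ring ester unit with O3. C6 stays doubly bonded, outside the ring, to the carbon with the ethyl and methyl groups. As drawn, the ethyl group stands on the same side of this double bond as O3, and the methyl group on the same side as C4.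

This reaction's class has a card, which rests on 37 reactions of our own computing; each is, as drawn, a [2+2] cycloaddition of two ketenes to a 4-alkylidene beta-lactone (the diketene type), and has a path that joins its two ends; all of them pair two disubstituted ketenes. At ωB97M-V/def2-TZVP//B3LYP-D3(BJ)/def2-SVP in the gas phase, all energies are electronic; a barrier counts from the separated molecules. On the card the middle eight tenths of the barriers run from 12.7 kcal/mol to 23.3 kcal/mol, around a median of 16.9 kcal/mol. As an estimate for a member left out, the median of the others has a mean absolute error of 3.6 kcal/mol; for 38% of the members it lies within two kcal/mol. The card's estimate for this reaction, made without it, comes to 16.8 kcal/mol. The barrier from the calculation itself is 23.1 kcal/mol. Against the card's middle eight tenths this barrier lies inside the span. The estimate is 6.3 kcal/mol too low; this miss is larger than the card's mean error, 3.6 kcal/mol. At the saddle point, for C4-C6 the card's middle eight tenths run from 1.76 Å to 2.11 Å, the card's estimate is 1.99 Å, the calculated length 1.77 Å; for C1-O3 the card's middle eight tenths run from 2.18 Å to 2.48 Å, the card's estimate is 2.35 Å, the calculated length 2.47 Å. By how far its bonds have changed, this is an early transition state.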